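Start with the bonds that have to be made and broken in `O=C(C(F)(F)F)[C:13]1=[CH:1][CH:12]=[CH:3][CH2:4][CH2:8]1.C[C:5]#[C:2]C>>O=C(C(F)(F)F)[c:13]1[cH:1][cH:12][cH:3][cH:4][cH:8]1.C/[CH:5]=[CH:2]\C`: H4-C5 and H8-C2 form, H4-C4 and C8-H8 break. As drawn, from left to right, this step is a concerted transfer of two hydrogens from a cyclohexadiene to an alkyne.

Now read the drawing with me. On the left you have `O=C([C:13]1=[CH:1][CH:12]=[CH:3][CH2:4][CH2:8]1)C(F)(F)F`, a six-membered ring in which C13 carries a carbonyl group, and that carbonyl carbon carries a trifluoromethyl group. C4 and C8 are neighbours in this ring, and you can see that each of them has two hydrogens: H4 is the one that leaves C4, H8 the one that leaves C8. The other molecule is `C[C:5]#[C:2]C`, where C5 and C2 are joined by a triple bond and each carries a methyl group. On the right, `O=C([c:13]1[cH:1][cH:12][cH:3][cH:4][cH:8]1)C(F)(F)F` has a benzene ring and keeps the same carbonyl group on C13, while `C/[CH:5]=[CH:2]\C` has the former H4 on C5 and the former H8 on C2. Look at the ring bonds too: C4-C8, C4-C3 and C8-C13 are drawn single on the left and C12-C3 is drawn double, and on the right all of them belong to the benzene ring. C5-C2 is drawn triple on the left and double on the right. So one molecule gives up two hydrogens and the other takes them up, and you now have the atoms to follow along the path.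

Two conventions come with that path. Throughout, energies are given in electronic energy at B3LYP-D3(BJ)/def2-SVP in the gas phase, unless something else is named, and a barrier is counted from the complex of the two partners. Also, the charges are IAO charges and the bond orders are of Wiberg's kind, in the IAO basis.

Keep your eyes on H4 and H8 and on C4, C8, C5 and C2: the point at 3% of the stretch of the path in which the bonds change has an electronic energy at B3LYP-D3(BJ)/def2-SVP in the gas phase of 16.8 kcal/mol above the complex of the two partners, with 1.93 Å for H4-C5 (bond order 0.05), 1.94 Å for H8-C2 (0.05), 1.11 Å for H4-C4 (0.87), 1.10 Å for C8-H8 (0.88).

Where does the transition state lie? 39% of the stretch of the path in which the bonds change lies before the transition state, and judged by how far the bond changes have come at the transition state, 36% on average (under 40% early, over 60% late), the transition state is early; the per cent of the stretch says where it lies on the way, which is another measure.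

How high is the barrier up to that point? The calculation gives a barrier of 31.0 kcal/mol at B3LYP-D3(BJ)/def2-SVP in the gas phase, in electronic energy, above the complex of the two partners. Beside it stands a barrier of 40.1 kcal/mol at ωB97M-V/def2-TZVP//B3LYP-D3(BJ)/def2-SVP in the gas phase, in electronic energy, above the complex of the two partners.

And do the bonds change together or one after the other? Along the path H4-C5 and H8-C2 change together, and along the path H4-C4 and C8-H8 change together. The path has a single stage.

How does each hydrogen stand at the transition state, between the bond it leaves and the bond it makes? H4-C4 and H4-C5 are about equally far along at the transition state, and at the transition state, C8-H8 and H8-C2 are about equally far along.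

Now go to H4 and H8 once more, with the same four carbons: the point at 98% of the stretch of the path in which the bonds change has an electronic energy at B3LYP-D3(BJ)/def2-SVP in the gas phase of 16.8 kcal/mol below the complex of the two partners, with 1.09 Å for H4-C5 (bond order 0.90), 1.09 Å for H8-C2 (0.89), 1.95 Å for H4-C4 (0.04), 1.88 Å for C8-H8 (0.05).

The path goes on beyond the point at 98% of that stretch: the energy there is still 28.0 kcal/mol above the minimum at the product end of the path. The calculation finds a -44.8 kcal/mol reaction energy at B3LYP-D3(BJ)/def2-SVP in the gas phase, in electronic energy, between the minima at the two ends of the path.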